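On the drawing, `C[C:9]([O:8][CH2:5][C:7](Oc1ccccc1)=[CH2:2])=[S:4]>>C[C:9](=[O:8])[S:4][CH2:2][C:7](Oc1ccccc1)=[CH2:5]`, a methyl group sits on C9 and a phenoxy group sits on C7, while C5 and C2 each carry two hydrogens and no other group. As drawn, from left to right, this step is a concerted [3,3] rearrangement of an O-allylic thiono compound to the S-allylic thiolo compound. In the reactant, C9 holds S4 by a double bond and O8 by a single bond, and S4 has no other partner. O8 is joined to the methylene carbon C5, C5 is joined to C7, and C7 is double-bonded to the terminal methylene carbon C2. Across the step, the new S4-C2 bond forms and the O8-C5 bond breaks. C9-O8 rises to a double bond and S4-C9 drops to a single bond, which turns C9 into a carbonyl carbon bearing sulfur. C5-C7 rises to a double bond and C7-C2 drops to a single bond, which leaves C5 as the terminal methylene carbon and puts C2 between S4 and C7. At the saddle point the reacting atoms form a ring of six atoms, in a chair shape. Counted from the reactant at its lowest located minimum: electronic energies, gas phase, geometries from B3LYP-D3(BJ)/def2-SVP throughout. Between B3LYP-D3(BJ)/def2-SVP and B3LYP-D3(BJ)/def2-TZVP this step's barrier moves by -1.1 kcal/mol: from 30.4 kcal/mol to 29.3 kcal/mol. In its class, 201 steps computed alike, the same change comes to -1.4 kcal/mol in the median and to between -2.1 kcal/mol and -0.8 kcal/mol in eight of ten: this step lies inside that span. To estimate the barrier at B3LYP-D3(BJ)/def2-TZVP of a next step computed alike, take its barrier at B3LYP-D3(BJ)/def2-SVP, add the median of the class and keep 0.7 kcal/mol as allowance; eight of ten or more of the counted steps lay inside. With nothing added this step's barriers at B3LYP-D3(BJ)/def2-SVP and at B3LYP-D3(BJ)/def2-TZVP lie 1.1 kcal/mol apart; adding the median gives 29.0 kcal/mol and leaves 0.3 kcal/mol: within the allowance. The 201 steps counted do not include this step.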